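The reactant in `O[CH2:9][O:5][N:8]=[O:6]>>O[CH2:9][N+:8](=[O:6])[O-:5]` has a hydroxyl group on the methylene carbon C9, and O5 links C9 to a nitrite group in which N8 is singly bonded to O5 and doubly bonded to O6. The steps classed with this one are steps that start from one molecule, taken from two public data sets and computed anew; they share one pattern of bonds with it: a carbon-nitrogen bond forms and a carbon-oxygen bond breaks. Membership goes by the changing bonds and by which of them share an atom, not by what else the molecule bears; the largest member has 10 non-hydrogen atoms. The reactant is an open chain of five non-hydrogen atoms: the hydroxyl oxygen, C9, O5, N8 and O6. Besides O5, C9 bears the hydroxyl group and two hydrogens, while N8 bears no hydrogen. No atom of the reactant carries a formal charge as drawn. O5 is the one atom between C9 and N8 in the chain. Both sides of the reaction hold the same atoms, and one molecule gives one molecule. The C9-O5 bond breaks and the new C9-N8 bond forms in the same step. At the saddle point C9, O5 and N8 form a ring of three atoms, and O6 lies outside it. In the product, C9 now bears N8, and N8 bears C9, O5 and O6 with a formal positive charge. O5 is bound to N8 alone and bears a formal negative charge, which makes the new group a nitro group. In this class one molecule passes through the saddle point; its barriers here are measured from the minimum at the reactant end of the path, at B3LYP-D3(BJ)/def2-SVP, gas phase, on that level's own geometries and harmonic frequencies. To the electronic barrier is added the change in zero-point energy, the energy that a molecule's vibrations keep even at absolute zero. The electronic barrier of this step, 54.7 kcal/mol, becomes 53.2 kcal/mol with zero-point energy: the correction amounts to -1.5 kcal/mol. 111 steps counted for the class: a median correction of -1.9 kcal/mol, four in five between -2.2 kcal/mol and -1.4 kcal/mol; this step's correction lies inside that range. Taking 1.9 kcal/mol off the electronic barrier of each of these steps gave the one with zero-point energy to within 0.5 kcal/mol in at least four cases in five: the margin to keep. Tried on this step: 54.7 kcal/mol with 1.9 kcal/mol taken off comes to 52.8 kcal/mol; the calculation gives 53.2 kcal/mol: 0.4 kcal/mol off, inside the margin.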